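Start with what hangs on the reacting atoms in `O=C1CC[N+:6](=[CH2:3])[N-:4]1.C[C:9]#[C:5]c1cccc(Cl)c1>>C[C:9]1=[C:5](c2cccc(Cl)c2)[CH2:3][N:6]2CCC(=O)[N:4]21`. The step drawn here, read from left to right, is a 1,3-dipolar cycloaddition of an azomethine imine to an alkyne. One molecule, `[CH2:3]=[N+:6]1CCC(=O)[N-:4]1`, is a five-membered ring of two adjacent nitrogens, two methylene carbons and a carbonyl carbon. N6 carries the formal positive charge and has a double bond out of the ring to C3. C3 carries two hydrogens. N4 carries the formal negative charge, and the carbonyl group sits directly on it. N6's other ring neighbour is a methylene carbon. The other molecule, `C[C:9]#[C:5]c1cccc(Cl)c1`, is an alkyne with two different ends. C9 bears a methyl group. C5 bears a phenyl ring with a chlorine meta to the alkyne. Now the bonds, as drawn. Two bonds form. C3-C5 forms between the methylene end and the aryl-bearing alkyne carbon. N4-C9 forms between the acylated nitrogen and the methyl-bearing alkyne carbon. C3-N6 drops to a single bond. C5-C9, a triple bond in the alkyne, is drawn as a double bond in the product. Both nitrogens are formally neutral in `C[C:9]1=[C:5](c2cccc(Cl)c2)[CH2:3][N:6]2CCC(=O)[N:4]12`. That product has a new five-membered ring made of C3, C5, C9, N4 and N6, and this ring shares the nitrogen-nitrogen bond with the original ring. As its zero a barrier has the separated molecules; all barriers rest on electronic energies from B3LYP-D3(BJ)/def2-SVP; the structures are the gas-phase ones throughout, and a solvent model is laid on them in single-point calculations. For this step a barrier of 11.9 kcal/mol in a conductor-like polarizable continuum model of acetonitrile stands beside one of 11.7 kcal/mol in the SMD (solvation model based on density) continuum model of acetonitrile; the shift with the change of model is -0.2 kcal/mol. Across the 207 steps counted in this class, this change of model moves the barrier by -0.7 kcal/mol in the median; -1.3 kcal/mol to -0.3 kcal/mol covers eight of ten steps; this step is one of the counted; it lies above that span. Turning to a further step of this class, the barrier in the conductor-like model of acetonitrile less 0.7 kcal/mol serves as the estimate of the one in the SMD model of acetonitrile; that estimate has a margin of 0.6 kcal/mol, the span's greatest distance from the median; the margin tells how well the one model's barrier can stand in for the other's, nothing on either model's accuracy; the margin of this class is larger than half of its median shift (0.6 kcal/mol against 0.7 kcal/mol): in eight of ten counted steps the barrier shifts the same way, by -1.3 kcal/mol at one end and -0.3 kcal/mol at the other. With this step's own numbers the rule reads 11.9 kcal/mol less 0.7 kcal/mol, or 11.2 kcal/mol; the calculation in the SMD model of acetonitrile gives 11.7 kcal/mol, so that 0.5 kcal/mol lies between the two, inside the margin; without the 0.7 kcal/mol of the rule the gap is 0.2 kcal/mol, the smaller of the two: here the 0.7 kcal/mol takes the estimate further off; the margin goes by the span's longer side, so a step past the end that lies nearer the median may still be inside it.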